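Read as drawn, `C[C:2]#[N+:4][CH2-:5].C[C:1]#[C:6]c1ccc(Cl)cc1>>C[C:2]1=[N:4][CH2:5][C:1](C)=[C:6]1c1ccc(Cl)cc1` shows a methyl group on C2 of the nitrile ylide `[CH2-:5][N+:4]#[C:2]C`, a methyl group on C1 of the alkyne `C[C:1]#[C:6]c1ccc(Cl)cc1`, and a para-chlorophenyl group on C6 of that alkyne. The step drawn here, read from left to right, is a 1,3-dipolar cycloaddition of a nitrile ylide to an alkyne. In the ylide, C2 is triple-bonded to N4, which carries a formal positive charge, and N4 is singly bonded to C5, a methylene carbon with a formal negative charge. The alkyne is internal and unsymmetrical, with C1 and C6 joined by a triple bond. Two bonds form between the two molecules. C2-C6 joins the methyl-bearing carbon of the ylide to the aryl-bearing carbon of the alkyne, and C5-C1 joins the methylene carbon to the methyl-bearing carbon of the alkyne. In the product `C[C:2]1=[N:4][CH2:5][C:1](C)=[C:6]1c1ccc(Cl)cc1`, the atoms C2, N4, C5, C1 and C6 make up a five-membered ring that carries no formal charge. C6-C1 is drawn there as a double bond, and a second double bond joins C2 to N4. All barriers rest on electronic energies from B3LYP-D3(BJ)/def2-SVP; as its zero a barrier has the separated molecules; every structure stays as optimised in the gas phase; a solvent model changes the energy alone. In the gas phase this step's barrier is 6.3 kcal/mol; in a conductor-like polarizable continuum model of toluene it is 7.3 kcal/mol, a shift of +1.0 kcal/mol with the change of medium. In the class as counted, 305 steps, the median shift of the barrier is +1.0 kcal/mol; eight of ten lie between +0.6 kcal/mol and +1.4 kcal/mol; this step is one of the counted; it lies within that span. As for a further step of this class, its barrier in the gas phase plus 1.0 kcal/mol stands for the one in the conductor-like model of toluene; the margin on that is 0.4 kcal/mol (so far does the span reach from its median); the margin speaks of the shift alone and leaves open whether the continuum model is right. Put to this step, the rule gives 6.3 kcal/mol plus 1.0 kcal/mol, or 7.3 kcal/mol: to the tenth the barrier computed in the conductor-like model of toluene; with nothing added the gap would be 1.0 kcal/mol.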